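Notes to self on the fragmentation `C[N:1](N)[C:4](=O)[C:5](C)(C)[C:2]#N>>C[C:5](C)=[C:4]=O.C[N:1](N)[C:2]#N`. Start with what the drawing shows. The reactant `C[N:1](N)[C:4](=O)[C:5](C)(C)[C:2]#N` is an amide. N1 carries a methyl group, an amino group and the carbonyl carbon C4. C4 is joined to C5, a quaternary carbon with two methyl groups and the cyano group, whose carbon is C2. The products are `C[C:5](C)=[C:4]=O` and `C[N:1](N)[C:2]#N`. To get there the cyano carbon has to change partners: N1-C2 forms, C5-C2 breaks, N1-C4 breaks, and C5-C4 rises to a double bond. The reacting atoms N1, C4, C5 and C2 make up a ring of four atoms at the transition state.

What would one expect from the structures alone? The forecaster reasoned that a four-membered arrangement should be costly. It thought that the lone pair on N1 could add to the nitrile carbon C2 while the departing bond to C5 would hand its electrons to a developing enolate next to the carbonyl group. The forecaster argued that the methyl groups on C5 and the amino group on N1 should help somewhat. Cutting a carbon-carbon bond and an amide bond in one event, unaided by any solvent, was still expected to demand a lot of energy. On the sequence, the forecaster pictured the cyano transfer going first, since that exchange should build the charge on C5 that would then push N1 off C4. The amide bond was therefore expected to break largely past the saddle point. The forecaster concluded that the transition state would be central, and that a separate second phase of amide cleavage would give a path in two stages.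

Now the calculation. Conventions for everything below: the level is B3LYP-D3(BJ)/def2-SVP in the gas phase and the energies are given in electronic energy, unless something else is named; a barrier is counted from the minimum at the reactant end of the path. Also, the bond orders are of Wiberg's kind, in the IAO basis and the charges are IAO charges.

The place to look is the middle of the stretch, where the cyano carbon sits between its old and its new partner: at 51% of the stretch of the path in which the bonds change the electronic energy at B3LYP-D3(BJ)/def2-SVP in the gas phase is 79.2 kcal/mol above the minimum at the reactant end of the path, with N1-C2 at 1.54 Å (bond order 0.75), C5-C2 at 1.88 Å (0.54), N1-C4 at 1.62 Å (0.72). Where is the top of the path? In the calculation the transition state comes at 59% of the stretch of the path in which the bonds change. The climb to it comes out as a barrier of 80.9 kcal/mol in electronic energy above the minimum at the reactant end of the path at B3LYP-D3(BJ)/def2-SVP in the gas phase. A single point on the same geometry gives a barrier of 85.0 kcal/mol in electronic energy above the minimum at the reactant end of the path at ωB97M-V/def2-TZVP//B3LYP-D3(BJ)/def2-SVP in the gas phase. For the height, the blind forecast of 46.0 kcal/mol for the barrier in electronic energy above the minimum at the reactant end of the path at B3LYP-D3(BJ)/def2-SVP in the gas phase came out 34.9 kcal/mol too low.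

Position next. The blind forecast that the transition state would be central does not hold: judged by how far the bond changes have come, the transition state is late.

How are the three changes spread along the path? The markers to note are these: N1-C2 is half changed at 44% of the stretch of the path in which the bonds change, C5-C2 is half changed at 52% of that stretch, and N1-C4 is half changed at 61% of that stretch. As for the sequence of the two breaking bonds, the blind forecast that C5-C2 would change before N1-C4 along the path has the numbers leaning its way: they put C5-C2 ahead, though not by enough on every measure for a firm call. The forecast that the path would run in two stages does not hold: along the path the bonds change in one stage.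

Finally the product end, where the thing to check is what remains between the two fragments: at 100% of the stretch of the path in which the bonds change the electronic energy at B3LYP-D3(BJ)/def2-SVP in the gas phase is 57.5 kcal/mol above the minimum at the reactant end of the path, with N1-C2 at 1.35 Å (bond order 1.14), C5-C2 at 2.75 Å (0.01), N1-C4 at 2.26 Å (0.12).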